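What barrier does this step have, `[cH:1]1c(Cl)c(Oc2cc(cc(C#N)c2)Cl)c[c:7]([cH:4]1)OCC(Nc1c(cc(cc1)S(=O)(=O)C)Cl)=O.[CH3:6]>>C(c1cc(OC2C(=[CH:1][C@H:4]([C:7](C=2)OCC(Nc2c(Cl)cc(S(=O)(C)=O)cc2)=O)[CH3:6])Cl)cc(Cl)c1)#N`, and how long is C4-C6 at its transition state?

The forecaster reasoned that the methyl radical would add to an unsubstituted ring carbon and give a cyclohexadienyl radical. It reasoned that the unpaired electron of that adduct would spread over C7, C1 and the carbon bearing the aryloxy group. Both oxygen substituents would then sit on positions of high spin density, and their lone pairs should help to stabilize the developing radical. The forecaster judged that the chlorine on the ring would have only a mild inductive effect. The methyl radical was thought to be not strongly polar in its demands, so the ring should not be much penalized. The forecaster concluded that the substituents should bring the barrier a little below that of a simple arene. Dispersion attraction to a large substrate was thought to help slightly too. The forecaster pictured an early transition state, and it expected a long forming bond.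

Now look at the drawing yourself, and then we will turn to the calculation. C6 is the carbon of the methyl radical. C4 is a ring carbon with a hydrogen, and its ring neighbours are C7, which bears the oxygen of the side chain, and C1, which bears a hydrogen. The one bond that forms is C4-C6. C7-C4 and C4-C1 belong to the aromatic ring in the reactant, and the product draws each of them as a single bond.

The step is an attack of a small carbon radical on a ring carbon of a six-membered aromatic ring.

Before any energy, one note: energies are gas-phase electronic energy, measured from the isolated molecules.

Both geometries and energies were computed with OrbMol v2, a neural network potential.

How high is the step, then? The calculation shows a barrier of 8.2 kcal/mol. A single starting conformer underlies the barrier.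

The blind guess of 7.5 kcal/mol for the barrier proved 0.7 kcal/mol too low.

Over the whole step there is a reaction energy of -15.5 kcal/mol, between the separated, relaxed molecules of the two sides.

Now the geometry, beginning with the two ring bonds at C4. The optimised structures have C7-C4 measuring 1.39 Å at the reactant end of the path and a C4-C1 distance of 1.39 Å in the path's first minimum. Beside these stand a C7-C4 distance of 1.42 Å at the transition state and a C4-C1 distance of 1.41 Å in the transition state. Next come a C7-C4 distance of 1.50 Å at the product end of the path and a C4-C1 distance of 1.50 Å at the product end of the path.

The new bond appears with a C4-C6 length of 1.55 Å at the product end. For the contact you asked about, the computed structure shows C4-C6 measuring 2.18 Å at the saddle point.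

The forecast of 2.30 Å for C4-C6 lay 0.12 Å too long. The potential was fitted to ωB97M-V with def2-TZVPD. The energy of the separated reactants was raised by four tenths of a kcal/mol, to match DFT on steps of this kind.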